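The forecaster could see the structures and the bonds that change, and it could see no number of the calculation. The step as drawn is `C[CH2:7][C@@:6](C)(O)/[CH:4]=[NH+:2]\[NH-:1]>>C[CH2:7][NH:1][NH:2]/[CH:4]=[C:6](\C)O`. What can anyone read off that drawing? C7 is the methylene carbon of an ethyl group on C6, and C6 also bears a methyl group and a hydroxyl group. C6 is bonded to C4, C4 is doubly bonded to N2, and N2 is bonded to N1. N2 has a formal positive charge and N1 a formal negative charge, while the product carries no formal charge. C7-C6 breaks and C7-N1 forms. C6-C4 rises to a double bond and N2-C4 drops to a single bond. The reacting atoms C7, C6, C4, N2 and N1 form a ring of five atoms at the transition state. The drawing leaves three things open: how high the step stands, how long the two partial bonds are, and where the saddle point lies between the two ends.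

The forecaster pictured a concerted shift of C7 from C6 to N1. It thought of N1 as a strong nucleophile that would attack C7 much like a displacement at a primary carbon. The forecaster reasoned that a strong carbon-carbon single bond would still have to break inside a constrained arrangement, and it judged the barrier from this cost. The forecaster judged the reactant to be high in energy and the product to lie well below it. That gap was expected to pull the transition state toward the reactant side. The forecaster reasoned that the carbon-carbon bond would need to be nearly broken before the nitrogen bond was well formed, and it concluded that the transition state would stay balanced. It expected a central transition state with both partial bonds long and close in length. The forming C7-N1 should be slightly longer than the breaking C7-C6 because the attack of nitrogen should lag.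

Each of these claims needs its own number, and an energy needs a convention. What follows is electronic energy at ωB97M-V/def2-TZVP on geometries from B3LYP-D3(BJ)/def2-SVP in the gas phase wherever nothing else is named, with each barrier counted from the minimum at the reactant end of the path. So how high is the step? For this shift the calculation gives a barrier of 58.5 kcal/mol in electronic energy above the minimum at the reactant end of the path at ωB97M-V/def2-TZVP//B3LYP-D3(BJ)/def2-SVP in the gas phase. The blind forecast of 31.0 kcal/mol for the barrier in electronic energy above the minimum at the reactant end of the path at ωB97M-V/def2-TZVP//B3LYP-D3(BJ)/def2-SVP in the gas phase came out 27.5 kcal/mol too low. And how do the two ends of the path stand against each other? The overall step comes with a reaction energy of -11.9 kcal/mol in electronic energy between the minima at the two ends of the path at ωB97M-V/def2-TZVP//B3LYP-D3(BJ)/def2-SVP in the gas phase.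

Now the geometry of the saddle point, one bond at a time. Take the breaking bond, with C7-C6 at 1.55 Å at the reactant end of the path and C7-C6 at 2.40 Å at the transition state. The forecast of 2.15 Å for C7-C6 came out 0.25 Å too short. The forming bond comes with C7-N1 at 1.46 Å at the product end of the path and C7-N1 at 2.33 Å at the transition state. The forecast of 2.20 Å for C7-N1 came out 0.13 Å too short, which counts as a hit. The guess that C7-N1 would be slightly longer than C7-C6 at the transition state does not hold: C7-N1 is the shorter of the two.

Distances alone give no measure of bonding, so what has to be known next is how much bond those distances carry. The bond orders are of Wiberg's kind, in the IAO basis and the charges are IAO charges, at B3LYP-D3(BJ)/def2-SVP. The migrating carbon has a bond order of 0.35 for C7-C6 at the transition state and a bond order of 0.42 for C7-N1. The three other bonds of the ring carry a bond order of 1.29 for N2-N1, a bond order of 1.39 for C6-C4 and a bond order of 1.25 for N2-C4.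

And where does the charge go? The calculation places -0.52 e on N1 at the reactant end of the path and -0.41 e on N1 at the transition state. Beside that stand -0.24 e on C7 at the reactant end of the path and -0.32 e on C7 at the transition state. Then come 0.23 e on C6 at the reactant end of the path and 0.19 e on C6 at the transition state.

How far has each bond come by the saddle point? C7-C6 has made 64% of its change in bond order, and C7-N1 has made 41% of its change in bond order. C7-C6 is further along than C7-N1 at the transition state. The structure has a synchronicity of 0.79 at the transition state. Along the path the bonds change in one stage. On average the two forming and breaking bonds stand at 52% of their change in bond order at the transition state. Where, then, does the saddle point stand on the path? The blind forecast that the transition state would be central holds: this is a central transition state.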